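Two diazo compounds meet the same alkyne. In `COC(=O)[CH:4]=[N+:3]=[N-:7]` the diazo carbon C4 carries a hydrogen and a methoxycarbonyl group; in `CN(C)C(=O)[CH:4]=[N+:3]=[N-:7]` it carries a hydrogen and a dimethylcarbamoyl group. The alkyne `C[C:6]#[C:9]Br` has a methyl group on C6 and a bromine on C9. C4 is bonded to N3, and N3 to the terminal nitrogen N7. In the step `COC(=O)[CH:4]=[N+:3]=[N-:7].C[C:6]#[C:9]Br>>COC(=O)[C@@H:4]1[N:3]=[N:7][C:9](Br)=[C:6]1C`, C4-C6 forms and N7-C9 forms, and a ring of five atoms closes. The one change stands on C4, an atom that gains a bond, and the carbonyl carbon of the varied group is joined directly to it.

What should that change do to the barrier? The forecaster reasoned that the ester carbonyl would pull electron density out of C4 and would stabilise the diazo reactant through conjugation. It argued that both effects would raise the barrier. The forecaster reasoned that the amide nitrogen lone pair would donate into its own carbonyl, and that C4 would stay richer in electrons. It expected the ground-state conjugation of the amide to be weaker, and it expected C4-C6 to form more readily there. The forecaster concluded that the dimethylcarbamoyl member would have the lower barrier and the methoxycarbonyl member the higher one, and it also guessed a size for the gap.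

Barriers are counted from the separated molecules; unless something else is named they are given in electronic energy, in the gas phase, at ωB97M-V/def2-TZVP//B3LYP-D3(BJ)/def2-SVP. The blind forecast that the dimethylcarbamoyl member would have the lower barrier does not hold: the barrier in electronic energy above the separated molecules at ωB97M-V/def2-TZVP//B3LYP-D3(BJ)/def2-SVP in the gas phase for the dimethylcarbamoyl member, 22.8 kcal/mol, is higher than that for the methoxycarbonyl member, 20.7 kcal/mol. On the size of that gap, the blind forecast of 1.5 kcal/mol for the gap by which the dimethylcarbamoyl member would lie below the other, both barriers taken in electronic energy above the separated molecules at ωB97M-V/def2-TZVP//B3LYP-D3(BJ)/def2-SVP in the gas phase, came out 3.6 kcal/mol too large. In the calculation, the barrier in electronic energy above the separated molecules at ωB97M-V/def2-TZVP//B3LYP-D3(BJ)/def2-SVP in the gas phase of the dimethylcarbamoyl member lies 2.1 kcal/mol above that of the methoxycarbonyl member.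

What do the two transition states look like? The varied group stands on C4. The bond to ask about next is C4-C6. The bond orders are of Wiberg's kind, in the IAO basis and the charges are IAO charges, at B3LYP-D3(BJ)/def2-SVP. At C4, where the group sits, C4-C6 at the transition state of the methoxycarbonyl member, 2.31 Å, is shorter than that bond at the transition state of the dimethylcarbamoyl member, 2.35 Å.

How does the other end compare, and what of the charges on the reacting atoms? The two members are about the same in the N7-C9 distance, the charge on C4, the charge on C6 and the charge on C9, all at the transition state. On N7 the optimised structures have a charge of -0.04 e on N7 at the transition state of the methoxycarbonyl member, and a charge of -0.06 e on N7 at the transition state of the dimethylcarbamoyl member.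

Where on the path do these structures stand? The transition state is early in both members.

Where does the step end? Both members end in the five-membered ring with its bromine on C9 and its methyl group on C6, and the reaction energy in electronic energy between the separate, relaxed molecules of the two sides at ωB97M-V/def2-TZVP//B3LYP-D3(BJ)/def2-SVP in the gas phase for the methoxycarbonyl member, -52.1 kcal/mol, is higher than that for the dimethylcarbamoyl member, -54.8 kcal/mol.

And the barriers at the level used for the geometries? The barrier in electronic energy above the separated molecules at B3LYP-D3(BJ)/def2-SVP in the gas phase for the methoxycarbonyl member, 16.6 kcal/mol, and that for the dimethylcarbamoyl member, 17.2 kcal/mol, are about the same.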